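The reactant `O[CH2:6][C-:9]=[NH2+:3]` is a chain of three heavy atoms with a hydroxyl group at one end. C6 carries that hydroxyl group, the migrating hydrogen H6 and one further hydrogen. Its neighbour C9 is drawn with a formal negative charge, bears no hydrogen, and is doubly bonded to N3, an amino nitrogen with two hydrogens and a formal positive charge. In the product `O/[CH:6]=[CH:9]\[NH2:3]` both formal charges are gone: N3 is a plain amino group, C9 holds the former H6, and the hydroxyl group sits on a doubly bonded carbon.

Four bonds take part. C6-H6 breaks. C9-H6 forms. N3-C9 drops to a single bond, and C6-C9 rises to a double bond. H6 moves between two carbons that are themselves joined, so the reacting atoms H6, C6 and C9 close a ring of three atoms at the transition state. The hydroxyl oxygen and its hydrogen keep their bonds as drawn.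

Three questions are open. Where on the path does the transition state lie? Do the bond changes come in one stage or in several? How high is the climb?

Two conventions are needed for what comes next. On the electronic quantities, charges are IAO charges and bond orders are Wiberg bond orders in the IAO basis. On the energies, unless something else is named, an energy here is an electronic energy at B3LYP-D3(BJ)/def2-SVP in the gas phase, and a barrier is counted from the minimum at the reactant end of the path.

The hydrogen is the atom to watch, through its distances to the carbon it leaves and the carbon it joins. The calculation gives a point on the reactant side: at 24% of the stretch of the path in which the bonds change the electronic energy at B3LYP-D3(BJ)/def2-SVP in the gas phase is 14.4 kcal/mol above the minimum at the reactant end of the path, with C9-H6 at 1.59 Å (bond order 0.15), C6-H6 at 1.18 Å (0.75).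

As to the position of the saddle point, the calculation finds that the transition state lies at 51% of the stretch of the path in which the bonds change. In terms of the bonds, judged by how far the bond changes have come, the transition state is central. For the two bonds to H6, the calculation places the midpoints as follows: C6-H6 reaches half of its change at 49% of the stretch of the path in which the bonds change, and C9-H6 reaches half of its change at 53% of that stretch. On the question of stages, along the path the bonds change in one stage.

Beyond the saddle point the same two distances remain the thing to look at, now with H6 on the side of C9. The calculation gives a point there: at 77% of the stretch of the path in which the bonds change the electronic energy at B3LYP-D3(BJ)/def2-SVP in the gas phase is 11.9 kcal/mol above the minimum at the reactant end of the path, with C9-H6 at 1.18 Å (bond order 0.77), C6-H6 at 1.61 Å (0.14).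

What remains is the height of the climb. For the path itself the calculation gives a barrier of 23.7 kcal/mol in electronic energy above the minimum at the reactant end of the path at B3LYP-D3(BJ)/def2-SVP in the gas phase. Single-point energies on the same geometries give a barrier of 25.3 kcal/mol in electronic energy above the minimum at the reactant end of the path at ωB97M-V/def2-TZVP//B3LYP-D3(BJ)/def2-SVP in the gas phase.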